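What could the forecaster see, and what was hidden from it? It had the drawn reactant `C=[C:6](NN)[O:1][CH2:5][NH:3]C`, the two products `[CH2:5]=[O:1]` and `C=[C:6]([NH:3]C)NN`, and the list of bonds that change. It had no energy, no length and no bond order. The drawing says this much: N3-C6 forms, C6-O1 breaks, C5-N3 breaks, and C5-O1 rises to a double bond. N3, C5, O1 and C6 are joined one to the next, so a nitrogen that moves from C5 to C6 has to close a ring of four reacting atoms.

From that ring the forecaster reasoned toward its barrier. It reasoned that four centres could not line up their orbitals well. It thought that the oxygen and the hydrazino nitrogen on C6 would push electron density into that carbon, so that an incoming nitrogen should find it a poor place to land. The attack, in the forecaster's view, would need the departure of O1 to help it along. On the geometry, the forecaster pictured all bonds moving nearly in unison and therefore expected a saddle point in the middle of the path. The breaking bond from C5 to N3 was expected to be strongly stretched there, and the forming bond to C6 was expected to be somewhat shorter than that, though still longer than a normal single bond.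

What has to be known first is the geometry at the saddle point. For the forming bond the optimised structure has an N3-C6 distance of 1.74 Å at the transition state, against an N3-C6 distance of 1.40 Å at the product end of the path. On this length, the blind forecast of 1.85 Å for N3-C6 at the transition state was 0.11 Å too long, which counts as a hit. The bond from the methylene carbon to nitrogen comes next: it begins with a C5-N3 distance of 1.42 Å at the reactant end of the path and shows a C5-N3 distance of 1.49 Å at the transition state. The forecast of 2.05 Å for C5-N3 was 0.56 Å too long.

Lengths alone do not tell how much bonding has changed. A convention is needed for that: the bond orders are of Wiberg's kind, in the IAO basis and the charges are IAO charges, at B3LYP-D3(BJ)/def2-SVP. By that count, N3-C6 has made 55% of its change in bond order at the transition state, and C6-O1 has made 53% of its change in bond order. For the third bond, C5-N3 has made 17% of its change in bond order. The bonds thus move less in unison than the forecaster pictured, with C5-N3 lagging behind the others. What moves in the imaginary mode? The saddle point has a single imaginary frequency of 545i cm-1, and of the stretching of the three forming and breaking bonds in the imaginary mode, C5-N3 makes up 3%. As for the average, the three forming and breaking bonds have made 42% of their change in bond order on average at the transition state. Where on the path does that place the saddle point? The blind forecast that the transition state would be central holds: the transition state is central.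

How high is it? Before any energy, the terms: the level is ωB97M-V/def2-TZVP//B3LYP-D3(BJ)/def2-SVP in the gas phase and the energies are given in electronic energy, unless something else is named; a barrier is counted from the minimum at the reactant end of the path. Does the answer hang on the functional? Two other levels give a 58.3 kcal/mol barrier in electronic energy above the minimum at the reactant end of the path at B3LYP-D3(BJ)/def2-SVP in the gas phase and a 59.3 kcal/mol barrier in electronic energy above the minimum at the reactant end of the path at M06-2X/def2-TZVP//B3LYP-D3(BJ)/def2-SVP in the gas phase. The reference calculation finds a 56.9 kcal/mol barrier in electronic energy above the minimum at the reactant end of the path at ωB97M-V/def2-TZVP//B3LYP-D3(BJ)/def2-SVP in the gas phase. Against that number, the blind forecast of 42.0 kcal/mol for the barrier in electronic energy above the minimum at the reactant end of the path at ωB97M-V/def2-TZVP//B3LYP-D3(BJ)/def2-SVP in the gas phase was 14.9 kcal/mol too low.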